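Start with `CC[C@:3](C)([C:5]#[CH:7])[OH:9]`. C3 is a fully substituted carbon: it carries a methyl group, an ethyl group, the hydroxyl oxygen O9 and the alkyne carbon C5. C5 is triply bonded to C7, which holds only a hydrogen. In the product `CC[C:3](C)=[C:5]=[CH:7][OH:9]` the hydroxyl group sits on C7, and C3, C5 and C7 make up an allene. Two bonds to oxygen have to change: C3-O9 breaks and O9-C7 forms. C5-C7 drops to a double bond, and C3-C5 rises to a double bond. The reacting atoms C3, C5, C7 and O9 form a ring of four atoms at the transition state.

From the structures alone, the forecaster reasoned that O9 would have to bridge the two outer carbons of a three-carbon unit that would need to bend sharply. It expected both distances to oxygen to be long, with the hydroxyl group sitting loosely over the carbon fragment. The forecaster argued that the methyl and ethyl groups on C3 would stabilise positive or radical character there as the old bond stretched. The forecaster concluded that the breaking bond should be the further along of the two at the saddle point. For the energy, the forecaster thought that breaking a strong carbon-oxygen bond would be only partly paid back by the new one, so it expected a costly step.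

The data set of Grambow, Pattanaik and Green reports no path followed down from this saddle point; it checked that the motion of the imaginary mode fits the bonds that change. The saddle point and the energies at B97-D3/def2-mSVP are the set's: electronic energies in the gas phase, each side as the set optimised it. Ours, at B3LYP-D3(BJ)/def2-SVP on the set's geometries, are the bond orders (Wiberg, IAO basis), the IAO charges and any energy named at that level.

How long are the two bonds to oxygen at the saddle point? O9-C7 at the transition state, 1.82 Å, and C3-O9, 1.81 Å, are about the same. For scale, the optimised structures have C3-O9 measuring 1.44 Å in the reactant and O9-C7 measuring 1.39 Å in the product. On the new bond, the blind forecast of 2.15 Å for O9-C7 at the transition state came out 0.33 Å too long. For the old one: the forecast of 2.25 Å for C3-O9 came out 0.44 Å too long.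

How far has each bond come? In terms of bond order, O9-C7 stands at 48% of its change in bond order, and C3-O9 stands at 41% of its change in bond order. The blind forecast that C3-O9 would be further along than O9-C7 at the transition state is one that the numbers lean against: they put O9-C7 ahead, though not by enough on every measure for a firm call. As for where the saddle point stands between the two sides, this is a central transition state.

Does charge pile up on the carbon that gives up oxygen? The charges show C3 with a charge of 0.23 e in the reactant and C3 with a charge of 0.27 e at the transition state.

Now the cost. The calculation gives a 56.0 kcal/mol barrier above the reactant. Regarding that height, the blind forecast of 67.0 kcal/mol for the barrier came out 11.0 kcal/mol too high. The two sides compare with a reaction energy of -6.8 kcal/mol. The way back has a reverse barrier above the product that comes to 62.8 kcal/mol. A second calculation, at the more reliable ωB97M-V/def2-TZVP//B3LYP-D3(BJ)/def2-SVP, gives this step a forward barrier of 63.5 kcal/mol.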